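`[CH2:8]=[S+:1][O-:7].FC(F)(F)c1ccc([C:2]#[CH:5])cc1>>FC(F)(F)c1ccc([C:2]2=[CH:5][O:7][S:1][CH2:8]2)cc1`

`[CH2:8]=[S+:1][O-:7].FC(F)(F)[C:2]#[CH:5]>>FC(F)(F)[C:2]1=[CH:5][O:7][S:1][CH2:8]1`

One class holds both reactions shown: taken from left to right as drawn, either one is a 1,3-dipolar cycloaddition of a sulfine (a thiocarbonyl oxide) to an alkyne.

The single change between the two structures is the group on C2: the 4-(trifluoromethyl)phenyl member carries a 4-(trifluoromethyl)phenyl group there, and the trifluoromethyl member carries a trifluoromethyl group. The left-hand side of each reaction holds two molecules. One is the sulfine, a chain of the methylene carbon C8, sulfur S1 and oxygen O7, with C8 double-bonded to S1, a positive formal charge on S1 and a negative formal charge on O7. The other is an alkyne whose triple bond joins C2 to C5, and C5 bears a hydrogen atom. The right-hand side holds one molecule, a five-membered ring that runs from C2 through C5, O7, S1 and C8 back to C2. Two bonds form: C8-C2 and O7-C5. C8-S1 drops to a single bond, and C2-C5 drops to a double bond. The formal charges on S1 and O7 are absent from the right-hand side. On both sides the changed group is bonded to C2, itself an atom whose bonds change. In the trifluoromethyl member, the carbon of that group is attached directly to C2. In the 4-(trifluoromethyl)phenyl member, a carbon of the benzene ring is attached to C2, and the trifluoromethyl group stands para to it on that ring.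

One definition serves both members: right-hand side less left-hand side, taken between the separate, relaxed molecules of the two sides; two reaction energies within 1.0 kcal/mol of each other are too close to call; otherwise the more negative one is named as the lower; neither the level nor the medium changes: each number is a reaction energy at B3LYP-D3(BJ)/def2-SVP in the gas phase; neither kind of energy has structures of its own: structures and harmonic frequencies are those of B3LYP-D3(BJ)/def2-SVP; in the zero-point-corrected energy each molecule's electronic energy is raised by the zero-point energy of its harmonic vibrations.

Taken in electronic energy, the reaction energy is -65.9 kcal/mol in the 4-(trifluoromethyl)phenyl member's case and -73.8 kcal/mol in the trifluoromethyl member's, so that the trifluoromethyl member lies 7.9 kcal/mol lower.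

The reaction energies in the zero-point-corrected energy are -61.0 kcal/mol (the 4-(trifluoromethyl)phenyl member) and -68.8 kcal/mol (the trifluoromethyl member): a difference of 7.8 kcal/mol, and the trifluoromethyl member lies lower.

On paper, the trifluoromethyl member's reaction forwards and the 4-(trifluoromethyl)phenyl member's backwards add up to an exchange, whose energy is the trifluoromethyl member's reaction energy less the 4-(trifluoromethyl)phenyl member's.

The step from electronic energy to the zero-point-corrected energy changes the reaction energy of the 4-(trifluoromethyl)phenyl member by +4.9 kcal/mol and that of the trifluoromethyl member by +5.0 kcal/mol; the difference reads -7.9 kcal/mol in electronic energy and -7.8 kcal/mol in the zero-point-corrected energy and so changes by 0.1 kcal/mol.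

From 500 reactions of this class 617 pairs were formed and counted: signs aside, the median is 4.3 kcal/mol for a reaction energy's shift and 0.2 kcal/mol for a difference's change, and 0.3 kcal/mol bounds the change in eight pairs out of ten; 470 pairs can be ranked in electronic energy, and in the zero-point-corrected energy the ranking is unchanged in 456, reversed in none and lost, as too close, in 14; the pairs counted for the class include this pair.

If a pair is a new one of this class, carry the difference in electronic energy over unchanged; eight times out of ten the difference in the zero-point-corrected energy lies within 0.3 kcal/mol of that; the lower member stays the lower in 456 of 470 pairs that can be ranked; for a single reaction energy the median shift is 4.3 kcal/mol: at least twice a difference's 0.2 kcal/mol; whether the harmonic treatment is right in itself, these counts do not say.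

Carried over unchanged, this pair's difference would be off by 0.1 kcal/mol, within the 0.3 kcal/mol allowed; the trifluoromethyl member stays the lower member, in electronic energy and in the zero-point-corrected energy.

How often such an estimate holds was counted on some computed cases of the class; for further cases it may hold less often.

The def2-SVP basis is too small for the bonds of oxidised sulfur. With the geometries unchanged, a better level, ωB97M-V/def2-TZVP, gives electronic reaction energies of -51.8 kcal/mol for the 4-(trifluoromethyl)phenyl member and -60.1 kcal/mol for the trifluoromethyl member.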